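Frontier orbitals first. For them the two molecules must be on the table: `FC(F)(F)c1cc[c:2](=[O:6])[nH:8]n1.[OH2:9]>>FC(F)(F)c1cc[c:2]([OH:6])[n:8]n1.[OH2:9]`. Here partner A is `[O:6]=[c:2]1ccc(C(F)(F)F)n[nH:8]1`, which bears C2, H8, O6 and N8, and partner B is `[OH2:9]`, which bears H9 and O9. Partner A has the HOMO of partner A at -7.4 eV at B3LYP-D3(BJ)/ma-def2-SVP (with p functions on hydrogen) and the LUMO of partner A at -2.5 eV at B3LYP-D3(BJ)/ma-def2-SVP (with p functions on hydrogen). Partner B has the HOMO of partner B at -8.8 eV at B3LYP-D3(BJ)/ma-def2-SVP (with p functions on hydrogen) and the LUMO of partner B at 1.2 eV at B3LYP-D3(BJ)/ma-def2-SVP (with p functions on hydrogen). Which pairing of a filled with an empty orbital has the narrower gap? The gap from the HOMO of partner B to the LUMO of partner A at B3LYP-D3(BJ)/ma-def2-SVP (with p functions on hydrogen), 6.4 eV, is smaller than the gap from the HOMO of partner A to the LUMO of partner B at B3LYP-D3(BJ)/ma-def2-SVP (with p functions on hydrogen), 8.6 eV.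

The drawing comes next. The ring of partner A has six atoms, two of them nitrogen. H8 sits on N8, and N8 is bonded to C2, which bears O6. The trifluoromethyl group sits on the ring carbon bonded to the other ring nitrogen. H8-N8 and O9-H9 break, H8-O9 and O6-H9 form. As drawn, from left to right, this step is a tautomerisation by a 1,3-proton shift over one relay molecule. Does partner B take H8 and hand over H9 in one passage, or does an intermediate stand between?

What has to be known about the saddle point is its geometry. The optimised structure has lengths of 1.12 Å for H8-O9 and 1.36 Å for O6-H9 and 1.44 Å for H8-N8 and 1.12 Å for O9-H9 at the transition state. Those lengths need their reference points. The two breaking bonds begin with an H8-N8 distance of 1.03 Å at the reactant end of the path and an O9-H9 distance of 0.98 Å. The two forming bonds end with an H8-O9 distance of 0.98 Å at the product end of the path and an O6-H9 distance of 1.00 Å.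

How far has each bond come? Here by bond order is meant the Wiberg bond order in the IAO basis, by charge the IAO charge, at B3LYP-D3(BJ)/ma-def2-SVP (with p functions on hydrogen). H8-O9 has made 64% of its change in bond order at the transition state, and H8-N8 has made 64% of its change in bond order. O6-H9 has made 39% of its change in bond order, and O9-H9 has made 39% of its change in bond order. Do the pairs move as pairs? Along the path H8-O9 and H8-N8 change together, and along the path O6-H9 and O9-H9 change together. Where between the two ends does the structure lie? On average the four forming and breaking bonds stand at 52% of their change in bond order at the transition state, and the saddle point is central. The question of an intermediate has its answer too: the path has a single stage. What has become of the carbon-oxygen bond at this point? The structure carries C2-O6 with a bond order of 1.35 at the transition state.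

What of the charges on O9 and N8? The path carries -0.75 e on O9 at the reactant end of the path and -0.60 e on O9 at the transition state. Beside these stand -0.13 e on N8 at the reactant end of the path and -0.20 e on N8 at the transition state.

Energies need their convention stated: the setting, unless another is named: electronic energy, B3LYP-D3(BJ)/def2-TZVP//B3LYP-D3(BJ)/ma-def2-SVP (with p functions on hydrogen), a conductor-like polarizable continuum model of water; a barrier is measured from the separated molecules; the geometries were optimised in that medium too. What does it cost to bend each partner into shape? The electronic distortion energy of partner A at B3LYP-D3(BJ)/ma-def2-SVP (with p functions on hydrogen) in a conductor-like polarizable continuum model of water, 45.4 kcal/mol, is larger than that of partner B, 10.5 kcal/mol. Against that stands an electronic interaction energy of -44.0 kcal/mol between the two distorted partners at the transition state at B3LYP-D3(BJ)/ma-def2-SVP (with p functions on hydrogen) in a conductor-like polarizable continuum model of water. In the calculation, the 45.4 kcal/mol of electronic energy to distort partner A, the 10.5 kcal/mol of electronic energy to distort partner B and the electronic interaction energy of -44.0 kcal/mol between them add up to the barrier of 11.9 kcal/mol in electronic energy above the separated molecules at B3LYP-D3(BJ)/ma-def2-SVP (with p functions on hydrogen) in a conductor-like polarizable continuum model of water.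

How high is the climb in the stated setting? The calculation gives a barrier above the separated molecules, in electronic energy at B3LYP-D3(BJ)/def2-TZVP//B3LYP-D3(BJ)/ma-def2-SVP (with p functions on hydrogen) in a conductor-like polarizable continuum model of water that comes to 12.4 kcal/mol. And where does the step end? The computed balance of the two sides is a reaction energy between the separate, relaxed molecules of the two sides, in electronic energy at B3LYP-D3(BJ)/def2-TZVP//B3LYP-D3(BJ)/ma-def2-SVP (with p functions on hydrogen) in a conductor-like polarizable continuum model of water that comes to 8.7 kcal/mol.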